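The bond to make in `C[C:7](=[O:9])[CH-:3][N+:6]#[C:5]c1ccccc1Cl>>C[c:7]1[o:9][c:5](-c2ccccc2Cl)[n:6][cH:3]1` is C5-O9, the new bond; the bonds to break are one bond each out of two multiple bonds, C7-O9 and C5-N6.

As drawn, from left to right, this step is a ring closure of a C-acyl nitrile ylide to an oxazole.

The reactant `C[C:7](=[O:9])[CH-:3][N+:6]#[C:5]c1ccccc1Cl` is a short open chain hanging off a chlorophenyl ring. Its carbon C3 carries the formal negative charge and one hydrogen, and it is bonded to C7 and to N6. N6 carries the formal positive charge and is triple-bonded to C5. C5 holds the phenyl ring, which has a chlorine on the ring carbon next to the point of attachment. At the other end of the chain, C7 is a ketone carbon, holding a methyl group and the double-bonded oxygen O9.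

The product `C[c:7]1[cH:3][n:6][c:5](-c2ccccc2Cl)[o:9]1` has no formal charges and contains a five-membered ring. In that ring, C5 lies between O9 and N6, and C7 lies between O9 and C3. C7-O9 drops to a single bond. C5-N6, triple in the reactant, is a double bond in the product. C3-C7 rises to a double bond.

Both levels are run on one set of geometries, from B3LYP-D3(BJ)/def2-SVP; each reaction energy is taken between the reactant and the product, each at its lowest located minimum; electronic energies in the gas phase are used throughout.

From B3LYP-D3(BJ)/def2-SVP to B3LYP-D3(BJ)/def2-TZVP this step's reaction energy goes from -37.8 kcal/mol to -34.9 kcal/mol; the shift is +2.9 kcal/mol.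

Within the class, over 54 counted steps, shifts run from +1.6 kcal/mol to +3.0 kcal/mol in eight cases of ten, with a median of +2.3 kcal/mol; among those counted, this step lies inside that span.

On a further step of the class, the estimate of the reaction energy at B3LYP-D3(BJ)/def2-TZVP is the value at B3LYP-D3(BJ)/def2-SVP plus 2.3 kcal/mol, with a margin of 0.7 kcal/mol, as far as that span reaches from the median; what the margin covers is the shift's spread among the counted steps, not the error of either level.

Applied to this step, the rule turns -37.8 kcal/mol into -35.5 kcal/mol (plus 2.3 kcal/mol); the calculation at B3LYP-D3(BJ)/def2-TZVP has -34.9 kcal/mol; the difference, 0.6 kcal/mol, is inside the margin; if the 2.3 kcal/mol is left out, the gap comes to 2.9 kcal/mol. This step's reaction energy is better taken from ωB97M-V/def2-TZVP, which on the same geometries gives -45.8 kcal/mol.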